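A: Start from the drawing: `Cc1ccc([B:5](C)[CH2:9][C:2]#[N:6])cc1>>Cc1ccc([B:5](C)[N:6]=[C:2]=[CH2:9])cc1`. On the left, B5 carries three groups: a methyl group, a para-methylphenyl ring and the methylene carbon C9. C9 in turn carries the cyano group, made of C2 and N6.

B: And on the right?

A: B5 still has the methyl group and the ring, and its third neighbour is now N6. The chain of atoms reads C9, C2, N6 on both sides, with boron at the other end of it on the right. C9 keeps its two hydrogens and ends up as a terminal methylene group.

B: Which bonds change, as drawn?

A: B5-N6 forms and B5-C9 breaks. C9-C2 rises to a double bond. C2-N6 is drawn triple on the left and double on the right.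

As drawn, from left to right, this step is a 1,3 shift of boron from carbon to nitrogen in alpha-boryl nitriles.

B: Where do the geometries come from?

A: The saddle point and the minima on both sides were optimised at B3LYP-D3(BJ)/def2-SVP. Every other level here is a single point on those geometries.

B: Then two questions are open. How high is the barrier at each level, and how large is the shift between each level and the level of the geometries?

A: We take the geometry's own level to begin with. The setting, unless another is named: electronic energy, B3LYP-D3(BJ)/def2-SVP, the gas phase, with a barrier measured from the reactant at its lowest located minimum.

B: What does the saddle point cost there?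

A: The calculation gives a barrier of 28.5 kcal/mol in electronic energy above the reactant at its lowest located minimum at B3LYP-D3(BJ)/def2-SVP in the gas phase. For the whole step, the two minima are separated by a -6.9 kcal/mol reaction energy in electronic energy between the reactant and the product, each at its lowest located minimum at B3LYP-D3(BJ)/def2-SVP in the gas phase.

B: Now the single points. What about ωB97M-V/def2-TZVP?

A: The saddle point now stands at a barrier of 27.8 kcal/mol in electronic energy above the reactant at its lowest located minimum at ωB97M-V/def2-TZVP//B3LYP-D3(BJ)/def2-SVP in the gas phase. The two ends of the step come with a 0.1 kcal/mol reaction energy in electronic energy between the reactant and the product, each at its lowest located minimum at ωB97M-V/def2-TZVP//B3LYP-D3(BJ)/def2-SVP in the gas phase.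

B: And the shift for that level?

A: Set against B3LYP-D3(BJ)/def2-SVP, ωB97M-V/def2-TZVP//B3LYP-D3(BJ)/def2-SVP moves the barrier, counted from the reactant at its lowest located minimum, by 0.7 kcal/mol: the two values count as about the same; both barriers are in electronic energy in the gas phase.

B: That leaves ωB97X-D/def2-TZVP. What does it give on the same structures?

A: Here the step has a barrier of 29.5 kcal/mol in electronic energy above the reactant at its lowest located minimum at ωB97X-D/def2-TZVP//B3LYP-D3(BJ)/def2-SVP in the gas phase. Its two ends are linked by a -0.8 kcal/mol reaction energy in electronic energy between the reactant and the product, each at its lowest located minimum at ωB97X-D/def2-TZVP//B3LYP-D3(BJ)/def2-SVP in the gas phase.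

B: And its shift?

A: Set against B3LYP-D3(BJ)/def2-SVP, ωB97X-D/def2-TZVP//B3LYP-D3(BJ)/def2-SVP moves the barrier, counted from the reactant at its lowest located minimum, by 1.0 kcal/mol: the two values count as about the same; both barriers are in electronic energy in the gas phase.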